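Let us start with the bonds. In `C[CH:4]1[O:1][C:3](=O)[NH:5]1` two ring bonds have to go: N5-C3 breaks, and C4-O1 breaks. What stays between the four labelled atoms is C3-O1 on one side and C4-N5 on the other. C3-O1 rises to a double bond, and C4-N5 rises to a double bond. The fragments that leave are `[H]/N=C\C` and `O=C=O`.

We look at the drawing again. The reactant is a ring of four atoms: O1, C3, N5 and C4. C3 carries the carbonyl oxygen outside the ring, C4 carries the methyl group and a hydrogen, N5 carries a hydrogen. The two bonds that break lie opposite each other in that ring, and the two that remain lie between them. At the saddle point the reacting atoms form a ring of four atoms, the same four labels.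

All stationary points, the saddle point and the minima on both sides of it, were optimised at B3LYP-D3(BJ)/def2-SVP in the gas phase. Every other level we write on the board is a single point on those geometries.

Now the questions. How high is the climb out of the reactant minimum? What does each of the other levels give for that climb? How far does each number stand from the one at the geometry's own level? And what is the energy between the two ends of the path?

We fix the convention now: what follows is electronic energy at B3LYP-D3(BJ)/def2-SVP in the gas phase wherever nothing else is named, with each barrier counted from the minimum at the reactant end of the path.

We take the barrier, with the levels written in one row on the board: with the saddle point and the minima on both sides kept as optimised at B3LYP-D3(BJ)/def2-SVP, the barrier in electronic energy above the minimum at the reactant end of the path in the gas phase comes to 30.9 kcal/mol at B3LYP-D3(BJ)/def2-SVP, 31.2 kcal/mol at B3LYP/def2-SVP, 36.1 kcal/mol at M06-2X/def2-TZVP and 33.8 kcal/mol at ωB97M-V/def2-TZVP.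

Next we turn to the other end of the path and its reaction energy. At the geometry's own level we find a -11.5 kcal/mol reaction energy in electronic energy between the minima at the two ends of the path at B3LYP-D3(BJ)/def2-SVP in the gas phase. For the second entry in our row the calculation gives a -12.3 kcal/mol reaction energy in electronic energy between the minima at the two ends of the path at B3LYP/def2-SVP//B3LYP-D3(BJ)/def2-SVP in the gas phase. The third entry in our row is a -10.4 kcal/mol reaction energy in electronic energy between the minima at the two ends of the path at M06-2X/def2-TZVP//B3LYP-D3(BJ)/def2-SVP in the gas phase. The fourth is a -10.6 kcal/mol reaction energy in electronic energy between the minima at the two ends of the path at ωB97M-V/def2-TZVP//B3LYP-D3(BJ)/def2-SVP in the gas phase.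

We come back to the barrier and set each level against the geometry's own, in the same order. For the second entry, in electronic energy in the gas phase, the change from B3LYP-D3(BJ)/def2-SVP to B3LYP/def2-SVP//B3LYP-D3(BJ)/def2-SVP moves the barrier, counted from the minimum at the reactant end of the path, by 0.3 kcal/mol, which counts as about the same. For the third, in electronic energy in the gas phase, the change from B3LYP-D3(BJ)/def2-SVP to M06-2X/def2-TZVP//B3LYP-D3(BJ)/def2-SVP raises the barrier, counted from the minimum at the reactant end of the path, by 5.2 kcal/mol. For the fourth, in electronic energy in the gas phase, the change from B3LYP-D3(BJ)/def2-SVP to ωB97M-V/def2-TZVP//B3LYP-D3(BJ)/def2-SVP raises the barrier, counted from the minimum at the reactant end of the path, by 2.9 kcal/mol.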